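`c1coc(S[C:5]([O:3][CH2:9][CH:4]=[CH2:8])=[S:2])n1`

The bonds to ask about are S2-C8 and O3-C9, and the drawing is where a sceptic starts: `c1coc(S[C:5]([O:3][CH2:9][CH:4]=[CH2:8])=[S:2])n1>>c1coc(S[C:5](=[O:3])[S:2][CH2:8][CH:4]=[CH2:9])n1`. S2-C8 forms, joining the sulfur S2 to the terminal alkene carbon C8. O3-C9 breaks, parting the oxygen O3 from the methylene carbon C9. The drawing demands more than those two changes: C5-O3 rises to a double bond and S2-C5 drops to a single bond, while C9-C4 rises to a double bond and C4-C8 drops to a single bond. The five-membered ring and its sulfur link, attached to C5, appear unchanged on both sides.

The step drawn here, read from left to right, is a concerted [3,3] rearrangement of an O-allylic thiono compound to the S-allylic thiolo compound.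

What a drawing cannot supply is the cost. How high is the saddle point between these two structures? Which kind of energy is that height, and counted from where? And what becomes of the number when the kind of energy or the method is exchanged?

A barrier needs a convention to mean anything. The level here is ωB97M-V/def2-TZVP//B3LYP-D3(BJ)/def2-SVP in the gas phase and the kind of energy electronic energy, save where another is named; a barrier is measured from the reactant at its lowest located minimum. The path computed for this step runs through the boat saddle point. For this saddle point the calculation finds a barrier of 28.7 kcal/mol at ωB97M-V/def2-TZVP//B3LYP-D3(BJ)/def2-SVP in the gas phase, in electronic energy, above the reactant at its lowest located minimum.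

That figure leaves the vibrations out, so they are the next thing to ask about. With them included as zero-point energy, the step shows a barrier of 27.4 kcal/mol at ωB97M-V/def2-TZVP//B3LYP-D3(BJ)/def2-SVP in the gas phase, in electronic energy with zero-point energy, above the reactant at its lowest located minimum. Counted as enthalpy, the same saddle point stands at a barrier of 27.1 kcal/mol at ωB97M-V/def2-TZVP//B3LYP-D3(BJ)/def2-SVP in the gas phase, in enthalpy, above the reactant at its lowest located minimum. Free energy comes next, in its plain form, and the climb comes out as a barrier of 28.1 kcal/mol at ωB97M-V/def2-TZVP//B3LYP-D3(BJ)/def2-SVP in the gas phase, in free energy (harmonic, 1 atm), above the reactant at its lowest located minimum.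

Can the soft vibrations be trusted as harmonic? The treatment of low modes after Grimme places each vibration's entropy between that of a harmonic oscillator and that of a free rotor, nearer the rotor the softer the vibration, while zero-point energy and enthalpy stay harmonic. With that treatment the step has a barrier of 27.9 kcal/mol at ωB97M-V/def2-TZVP//B3LYP-D3(BJ)/def2-SVP in the gas phase, in free energy (low modes after Grimme, 1 atm), above the reactant at its lowest located minimum.

What does a change of standard state do? The harmonic treatment now gives a barrier of 28.1 kcal/mol at ωB97M-V/def2-TZVP//B3LYP-D3(BJ)/def2-SVP in the gas phase, in free energy (harmonic, 1 M), above the reactant at its lowest located minimum. The treatment of low modes gives a barrier of 27.9 kcal/mol at ωB97M-V/def2-TZVP//B3LYP-D3(BJ)/def2-SVP in the gas phase, in free energy (low modes after Grimme, 1 M), above the reactant at its lowest located minimum.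

One more thing has to be known: what do the same geometries give under other methods? One set of structures, the saddle point and the minima on both sides as optimised at B3LYP-D3(BJ)/def2-SVP, gives a barrier in electronic energy above the reactant at its lowest located minimum in the gas phase of 22.9 kcal/mol at B3LYP-D3(BJ)/def2-SVP, 21.7 kcal/mol at B3LYP-D3(BJ)/def2-TZVP, 29.9 kcal/mol at M06-2X/def2-TZVP and 28.7 kcal/mol at ωB97M-V/def2-TZVP. Each of these needs a reference point, and the natural one is the method that produced the geometries. Set against B3LYP-D3(BJ)/def2-SVP, B3LYP-D3(BJ)/def2-TZVP//B3LYP-D3(BJ)/def2-SVP lowers the barrier, counted from the reactant at its lowest located minimum, by 1.2 kcal/mol, both in electronic energy in the gas phase. Set against B3LYP-D3(BJ)/def2-SVP, M06-2X/def2-TZVP//B3LYP-D3(BJ)/def2-SVP raises the barrier, counted from the reactant at its lowest located minimum, by 7.0 kcal/mol, both in electronic energy in the gas phase.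

Where does the step lead? The step ends in a -14.8 kcal/mol reaction energy at ωB97M-V/def2-TZVP//B3LYP-D3(BJ)/def2-SVP in the gas phase, in electronic energy, between the minima at the two ends of the path. The same minima show a -13.6 kcal/mol reaction energy at B3LYP-D3(BJ)/def2-SVP in the gas phase, in electronic energy, between the minima at the two ends of the path.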